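`C=[C:6](/[N:1]=[N:2]/C)[C:3](C)=O`

C6 of the reactant carries three groups: a terminal methylene joined by a double bond, the acetyl group through its carbonyl carbon C3, and the nitrogen N1. N1 is doubly bonded to N2, and N2 bears a methyl group. The chain C3, C6, N1, N2 therefore links the acetyl carbon to the methyl-bearing nitrogen. The step as drawn is `C=[C:6](/[N:1]=[N:2]/C)[C:3](C)=O>>C=[C:6]=[N:1][N:2](C)[C:3](C)=O`. In the product the acetyl group stands on N2, which carries the methyl group as well, and C6 is doubly bonded both to the methylene carbon and to N1. So the N2-C3 bond forms and the C3-C6 bond breaks, while C6-N1 rises to a double bond and N1-N2 drops to a single bond. The acetyl group has moved from carbon to nitrogen. At the saddle point the reacting atoms C3, C6, N1 and N2 form a ring of four atoms.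

The saddle point and the minima on both sides were optimised at B3LYP-D3(BJ)/def2-SVP in the gas phase. Every other level named below is a single point on those geometries. How high does this saddle point lie above the reactant, and how far does that number differ from level to level? What energy separates the two ends of the path at each level?

What follows is electronic energy at B3LYP-D3(BJ)/def2-SVP in the gas phase wherever nothing else is named, with each barrier counted from the minimum at the reactant end of the path. The shifts come first, beginning with the dispersion term. At B3LYP-D3(BJ)/def2-SVP, in electronic energy, the D3(BJ) dispersion term moves the barrier, counted from the minimum at the reactant end of the path, by 0.2 kcal/mol, which counts as about the same. Two further levels change the functional and the basis set at once. In electronic energy in the gas phase, the change from B3LYP-D3(BJ)/def2-SVP to M06-2X/def2-TZVP//B3LYP-D3(BJ)/def2-SVP raises the barrier, counted from the minimum at the reactant end of the path, by 3.9 kcal/mol. For the last level, in electronic energy in the gas phase, the change from B3LYP-D3(BJ)/def2-SVP to ωB97M-V/def2-TZVP//B3LYP-D3(BJ)/def2-SVP raises the barrier, counted from the minimum at the reactant end of the path, by 3.8 kcal/mol.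

Now the height of the saddle point itself, level by level: on the geometries optimised at B3LYP-D3(BJ)/def2-SVP, the saddle point's and those of the minima on both sides, the barrier in electronic energy above the minimum at the reactant end of the path in the gas phase comes to 46.2 kcal/mol at B3LYP-D3(BJ)/def2-SVP, 46.5 kcal/mol at B3LYP/def2-SVP, 50.2 kcal/mol at M06-2X/def2-TZVP and 50.0 kcal/mol at ωB97M-V/def2-TZVP.

The two ends of the path remain. For the change from the drawn reactant to the drawn product, the calculation arrives at a reaction energy of -4.1 kcal/mol in electronic energy between the minima at the two ends of the path at B3LYP-D3(BJ)/def2-SVP in the gas phase. Beside it stands a reaction energy of -3.7 kcal/mol in electronic energy between the minima at the two ends of the path at B3LYP/def2-SVP//B3LYP-D3(BJ)/def2-SVP in the gas phase. The next single point supplies a reaction energy of -2.5 kcal/mol in electronic energy between the minima at the two ends of the path at M06-2X/def2-TZVP//B3LYP-D3(BJ)/def2-SVP in the gas phase. The last one supplies a reaction energy of 0.6 kcal/mol in electronic energy between the minima at the two ends of the path at ωB97M-V/def2-TZVP//B3LYP-D3(BJ)/def2-SVP in the gas phase.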